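We put the step on the board and read it from left to right: `CC(=O)c1ccc([C:2]2=[CH:9][CH2:4]O[CH2:7]2)cc1>>CC(=O)c1ccc(-[c:2]2[cH:9][cH:4]o[cH:7]2)cc1.[H][H]`. The step drawn here, read from left to right, is a loss of dihydrogen from a five-membered ring (a 1,4-elimination across the ring).

The forecaster thought of the product ring, with electrons from two stretching carbon-hydrogen bonds flowing into the ring as the double bond shifts. Let us read what is drawn before we go on. The ring holds five atoms: C2, C9, C4, the oxygen and C7, and then back to C2. C4 and C7 are the two saturated carbons, and they flank the oxygen. H4 sits on C4 and H7 sits on C7. C2 carries the aryl ring with its acetyl group, and C2 is drawn double bonded to C9. Two bonds break, H4-C4 and C7-H7, and one forms, H4-H7. Around the ring, C4-C9 and C2-C7 gain double-bond character and C9-C2 drops to a single bond. Nothing in the aryl ring or the acetyl group is on the list of changes.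

What about the price of all this? The forecaster reasoned that two strong carbon-hydrogen bonds must be substantially broken before anything is paid back. It reasoned that the early contact between the hydrogens would be weak. The forecaster judged that the acetyl group is remote from the reacting hydrogens and should act only weakly. It reasoned that the ring oxygen would trim the stabilisation gained in the product ring. For the geometry, the forecaster pictured a nearly symmetric arrangement with both carbon-hydrogen bonds stretched to a similar length. The forecaster concluded that bond breaking and bond making would balance, and that a step close to thermoneutral should have a central transition state.

Now we turn to the calculation and ask what the top of the path looks like. We find a single imaginary frequency of 1590i cm-1, and the path has a single stage. We begin at C4, with the bond that loses H4. The optimised structures have H4-C4 measuring 1.11 Å at the reactant end of the path and H4-C4 measuring 1.52 Å at the transition state. The forecast of 1.47 Å for H4-C4 is 0.05 Å shorter than the calculated value and counts as a hit.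

We cross the oxygen to C7 and its hydrogen. Here we read C7-H7 measuring 1.11 Å at the reactant end of the path and C7-H7 measuring 1.50 Å at the transition state. As to that bond, the forecast of 1.48 Å for C7-H7 is 0.02 Å shorter than the calculated value and counts as a hit. Setting the two side by side on the board, H4-C4 at the transition state, 1.52 Å, and C7-H7, 1.50 Å, are about the same. Between the two departing hydrogens we have H4-H7 measuring 1.06 Å at the transition state, on the way to H4-H7 measuring 0.76 Å at the product end of the path.

Lengths alone leave us short of a common scale for bonds of different kinds, so we fix one convention. By bond order is meant the Wiberg bond order in the IAO basis, by charge the IAO charge, at B3LYP-D3(BJ)/def2-SVP. The two bonds to carbon stand at an H4-C4 bond order of 0.45 at the transition state and a C7-H7 bond order of 0.47, and the new bond between the hydrogens shows an H4-H7 bond order of 0.42. Around the ring we read a C4-C9 bond order of 1.26, a C2-C7 bond order of 1.20 and a C9-C2 bond order of 1.54.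

Let us write those as progress. H4-C4 has covered 51% of the way to its product bond order, and C7-H7 has covered 50% of the way to its product bond order. H4-H7 has covered 42% of the way to its product bond order. At the transition state, H4-C4 and C7-H7 are about equally far along, and along the path H4-C4 and C7-H7 change together. On average the three forming and breaking bonds stand at 48% of their change in bond order at the transition state, which gives a synchronicity of 0.94 at the transition state. The blind forecast that the transition state would be central holds: the saddle point is central.

Next we look at the motion that carries the system across. Of the stretching of the three forming and breaking bonds in the imaginary mode, H4-H7 makes up 52%.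

Now the charges on the two departing hydrogens. On the first of them we go from H4 with a charge of 0.13 e at the reactant end of the path to H4 with a charge of 0.00 e at the transition state. On its partner we go from H7 with a charge of 0.12 e at the reactant end of the path to H7 with a charge of 0.01 e at the transition state.

That leaves the energies, and we need our convention for them on the board. What follows is enthalpy at B3LYP-D3(BJ)/def2-TZVP on geometries from B3LYP-D3(BJ)/def2-SVP in the gas phase wherever nothing else is named, with each barrier counted from the minimum at the reactant end of the path. For the step from end to end we have a reaction energy in enthalpy between the minima at the two ends of the path at B3LYP-D3(BJ)/def2-TZVP//B3LYP-D3(BJ)/def2-SVP in the gas phase that comes to 7.1 kcal/mol. At this level, and between these minima, the step is more endothermic than the forecaster's guess of close to thermoneutral. For the climb itself the calculation has a barrier of 47.9 kcal/mol in enthalpy above the minimum at the reactant end of the path at B3LYP-D3(BJ)/def2-TZVP//B3LYP-D3(BJ)/def2-SVP in the gas phase. The blind forecast of 48.0 kcal/mol for the barrier in enthalpy above the minimum at the reactant end of the path at B3LYP-D3(BJ)/def2-TZVP//B3LYP-D3(BJ)/def2-SVP in the gas phase lies 0.1 kcal/mol over the calculated value and counts as a hit.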